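`FC(F)(F)/[C:4]([CH:3]=[CH2:5])=[CH:8]/[CH3:9]`

The trifluoromethyl group stands on C4, the middle carbon of a chain of five that runs from C5 through C3, C4 and C8 to C9. Neither end of the chain bears it: C5 is a methylene end joined to C3, C9 is a methyl carbon joined to C8, and C4 stands two bonds from each end. The step as drawn is `FC(F)(F)/[C:4]([CH:3]=[CH2:5])=[CH:8]/[CH3:9]>>FC(F)(F)/[C:4](=[CH:3]/[CH3:5])[CH:8]=[CH2:9]`.

Which bonds change? H9-C9 breaks and H9-C5 forms. C9-C8 rises to a double bond, and so does C4-C3. C8-C4 drops to a single bond, and so does C3-C5. The step drawn here, read from left to right, is a [1,5]-sigmatropic hydrogen shift. The molecules on the two sides of this step are the same, though atoms have changed places: the step is degenerate.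

The saddle point and the minima on both sides were optimised at B3LYP-D3(BJ)/def2-SVP in gas phase. Each further level is a single point on those structures.

How high is the saddle point at the level of the optimisation? Unless something else is named, barriers are counted from the reactant at its lowest located minimum and given in electronic energy, in the gas phase, at B3LYP-D3(BJ)/def2-SVP. The calculation gives a 35.0 kcal/mol barrier at B3LYP-D3(BJ)/def2-SVP in the gas phase, in electronic energy, above the reactant at its lowest located minimum.

What do the other levels give on these structures? One single point yields a 35.7 kcal/mol barrier at B3LYP/def2-SVP//B3LYP-D3(BJ)/def2-SVP in the gas phase, in electronic energy, above the reactant at its lowest located minimum. Next comes a 36.4 kcal/mol barrier at B3LYP-D3(BJ)/6-31G(d)//B3LYP-D3(BJ)/def2-SVP in the gas phase, in electronic energy, above the reactant at its lowest located minimum. Moving on to another functional, the step has a 38.2 kcal/mol barrier at M06-2X/6-31G(d)//B3LYP-D3(BJ)/def2-SVP in the gas phase, in electronic energy, above the reactant at its lowest located minimum. With the basis set changed as well, the saddle point stands at a 38.0 kcal/mol barrier at M06-2X/6-311+G(d,p)//B3LYP-D3(BJ)/def2-SVP in the gas phase, in electronic energy, above the reactant at its lowest located minimum. The remaining single point brings a 38.3 kcal/mol barrier at ωB97M-V/def2-TZVP//B3LYP-D3(BJ)/def2-SVP in the gas phase, in electronic energy, above the reactant at its lowest located minimum.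

What energy lies between the two ends of the step? The level of the optimisation has a 0.0 kcal/mol reaction energy at B3LYP-D3(BJ)/def2-SVP in the gas phase, in electronic energy, between the reactant and the product, each at its lowest located minimum. The remaining single point has a 0.0 kcal/mol reaction energy at ωB97M-V/def2-TZVP//B3LYP-D3(BJ)/def2-SVP in the gas phase, in electronic energy, between the reactant and the product, each at its lowest located minimum.

How far does each barrier stand from that of the optimisation level? Taking the levels in the same order, with B3LYP-D3(BJ)/def2-SVP as the reference, B3LYP/def2-SVP//B3LYP-D3(BJ)/def2-SVP moves the barrier, counted from the reactant at its lowest located minimum, by no more than 0.7 kcal/mol, in electronic energy in the gas phase: the two values count as about the same. Next, with B3LYP-D3(BJ)/def2-SVP as the reference, B3LYP-D3(BJ)/6-31G(d)//B3LYP-D3(BJ)/def2-SVP gives a barrier, counted from the reactant at its lowest located minimum, that is 1.4 kcal/mol higher, in electronic energy in the gas phase. Then, with B3LYP-D3(BJ)/def2-SVP as the reference, M06-2X/6-31G(d)//B3LYP-D3(BJ)/def2-SVP gives a barrier, counted from the reactant at its lowest located minimum, that is 3.2 kcal/mol higher, in electronic energy in the gas phase. Further, with B3LYP-D3(BJ)/def2-SVP as the reference, M06-2X/6-311+G(d,p)//B3LYP-D3(BJ)/def2-SVP gives a barrier, counted from the reactant at its lowest located minimum, that is 3.0 kcal/mol higher, in electronic energy in the gas phase. Finally, with B3LYP-D3(BJ)/def2-SVP as the reference, ωB97M-V/def2-TZVP//B3LYP-D3(BJ)/def2-SVP gives a barrier, counted from the reactant at its lowest located minimum, that is 3.3 kcal/mol higher, in electronic energy in the gas phase.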